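Student: Which bonds change in this step, and how high is its barrier?

Tutor: Take the drawing, `C/[N:9]=[CH:7]/[CH:5]=[CH:8]\[O:2][C:3](=O)N1CCCC1>>C[N:9](/[CH:7]=[CH:5]\[CH:8]=[O:2])[C:3](=O)N1CCCC1`, and read the groups around the reacting atoms. As drawn, from left to right, this step is a 1,5-shift of an acyl group from oxygen to nitrogen. In the reactant, N9 is an imine nitrogen: it carries a methyl group and is joined by a double bond to C7. C5 links C7 to C8, a double bond joins C5 and C8, and each of these three carbons bears one hydrogen. O2 stands between C8 and C3. C3 is the carbonyl carbon of a carbamate, and its third partner, beside O2 and the carbonyl oxygen, is the nitrogen of a pyrrolidine, a saturated ring of five atoms. Between the two drawings, N9-C3 forms and O2-C3 breaks. C7-C5 rises to a double bond, C8-O2 rises to a double bond, N9-C7 drops to a single bond and C5-C8 drops to a single bond. In the product, C3 is the carbonyl carbon of a urea, with N9 and the pyrrolidine nitrogen on it, and N9 is bonded to three carbons: the methyl carbon, C3 and C7. C8 is now an aldehyde carbon. Every structure stays as optimised in the gas phase; a solvent model changes the energy alone; every barrier is taken from the reactant at its lowest located minimum; one level serves throughout, B3LYP-D3(BJ)/def2-SVP, and the energies are electronic. For this step a barrier of 19.6 kcal/mol in the gas phase stands beside one of 19.0 kcal/mol in a conductor-like polarizable continuum model of toluene, and the shift is -0.6 kcal/mol. Across the 155 steps counted in this class, the same change of medium shifts the barrier by -0.9 kcal/mol in the median, and by -1.5 kcal/mol to -0.2 kcal/mol in eight of ten; this step is one of the counted; it lies within that span. With a further step of the class in view, to get the barrier in the conductor-like model of toluene, take 0.9 kcal/mol off the one in the gas phase, the margin being 0.7 kcal/mol, the span's greatest distance from the median; the margin is on the shift alone, not on how true the continuum model is; more than half of the median shift is margin here (0.7 kcal/mol of 0.9 kcal/mol): the direction carries to a further step, the size much less so. For the step at hand, 19.6 kcal/mol less 0.9 kcal/mol gives 18.7 kcal/mol, while the conductor-like model of toluene gives 19.0 kcal/mol; the two lie 0.3 kcal/mol apart, inside the margin; without the 0.9 kcal/mol of the rule the gap is 0.6 kcal/mol.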